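How far along its path does the saddle point of this step lie, and where does that stand among steps of its kind?

A good question, and we will take it slowly. Begin at the reactant end of the path, before any bond has started to change, with the reaction as drawn: `C1CC[C:4](=[O+:9][BH3-:3])C1>>C1CC[CH:4]([O:9][BH2:3])C1`. The step drawn here, read from left to right, is a hydride shift from boron to carbon in the Lewis adduct of a borane and a carbonyl compound.

Now read the left-hand structure atom by atom. The carbonyl compound is cyclopentanone, a ring of five carbon atoms: four methylene groups and the carbonyl carbon. In the labels, that carbonyl carbon is C4, and it is drawn with a double bond to O9. Its other two neighbours are ring methylene groups, one on each side. C4 carries no hydrogen at this end and no substituent beyond the ring. O9 is bonded to C4 and to B3, and it bears the formal positive charge. B3 bears the formal negative charge and holds three hydrogens. One of them is named H3; the other two stay on boron through the whole step. The two formal charges sit on neighbouring atoms, and the adduct as a whole carries none.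

Now the right-hand structure. C4 is a ring carbon with four single bonds: to the former H3, to O9 and to the two ring methylene groups. O9 links C4 to B3, and B3 holds its two remaining hydrogens. Oxygen and boron carry no formal charge at this end.

Lay the two drawings side by side and ask what has to happen. H3 sits on boron on the left and on carbon on the right, so H3-C4 forms and B3-H3 breaks. C4-O9 drops to a single bond. B3-O9 is drawn as a single bond on both sides. The heavy atoms keep their connections throughout: C4 stays bonded to O9, O9 to B3, and the ring is drawn alike at both ends. H3 is the one atom that changes its partner.

So how far have H3-C4 and B3-H3 come at the saddle point?

How far a bond has come means the share that it has made of its change in Wiberg bond order between the path's two ends; energies are electronic, at B3LYP-D3(BJ)/def2-SVP, in the gas phase, counted from the minimum at the reactant end of the path. The barrier comes to 16.8 kcal/mol, the reaction energy to -29.5 kcal/mol. The saddle point has H3-C4 at 2.01 Å (bond order 0.08) and B3-H3 at 1.24 Å (bond order 0.85). At the saddle point the two forming and breaking bonds have come 9% of their way on the mean; its class, 180 steps computed alike, has a median of 11%, with eight of ten from 4% to 14%: this step lies inside that span. Cut in two at their median reaction energy, -37.6 kcal/mol, these steps part so: the more downhill half has its saddle points at a median of 12%, the other half at 9%: 3 points apart, the more downhill half the further along, but step by step the tie is weak (a correlation of -0.23 between reaction energy and progress; short of -0.50): in this class the two halves do not part clearly; this step is of the less downhill half. Its class beside two others computed alike, in the order of their median reaction energies; each gives that median and the median of how far the bonds have come at the saddle points: this step's class, 180 steps: -37.6 kcal/mol, 11%; a cycloreversion of a primary ozonide to a carbonyl oxide and a carbonyl compound, 32 steps: -10.1 kcal/mol, 54%; a 1,3-silyl shift of an allylsilane, 146 steps: +4.1 kcal/mol, 51%. On a next step of this step's class allow for 7 points to either side of the class's median: eight of ten or more of its steps lie within that.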